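What does one group on the end of a diene do to a ring closure when that group stands on an atom that gains a bond? The case is a pair of dienes, `C=C/C=C/C` and `C=C/C=C/C(F)(F)F`, each meeting the same bromoquinone, `O=C1C=CC(=O)C(Br)=C1`. For the methyl member the labelled reaction is `C/[CH:7]=[CH:8]/[CH:6]=[CH2:1].O=C1C=CC(=O)[CH:2]=[C:9]1Br>>C[C@H:7]1[CH:8]=[CH:6][CH2:1][C@@:9]2(Br)C(=O)C=CC(=O)[C@@H:2]12`, and the trifluoromethyl member differs from it in that one group alone.

Read from the structures, the varied group sits on C7, a terminal carbon of the diene. The other terminal carbon, C1, is a methylene end. Two new bonds form, C7-C2 and C1-C9, and C9 is the carbon bearing bromine. A six-membered ring closes on the quinone. In the same step C6-C8 rises to a double bond, while C1-C6, C8-C7 and C9-C2 each drops to a single bond. The change therefore stands directly on an atom that gains a bond, and C1 lies at the opposite end of the diene.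

Several questions are open. How high is the barrier for each member? Which of the two new bonds answers to the change at the transition state? Does the charge on C7 respond, and where does the reaction end?

What follows is electronic energy at ωB97M-V/def2-TZVP on geometries from B3LYP-D3(BJ)/def2-SVP in the gas phase wherever nothing else is named, with each barrier counted from the separated molecules. In the calculation, going from the methyl member to the trifluoromethyl member raises the barrier in electronic energy above the separated molecules at ωB97M-V/def2-TZVP//B3LYP-D3(BJ)/def2-SVP in the gas phase by 4.7 kcal/mol, from 12.7 kcal/mol to 17.4 kcal/mol.

Now the two transition states, in each of which the reacting atoms form a ring of six atoms, endo in both members. The bond orders are of Wiberg's kind, in the IAO basis and the charges are IAO charges, at B3LYP-D3(BJ)/def2-SVP. As for where the saddle point lies on the path, the transition state is early in both members.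

The bond to ask about is C7-C2, which forms at the carbon bearing the varied group. Set side by side, C7-C2 at the transition state of the trifluoromethyl member, 2.15 Å, is shorter than that bond at the transition state of the methyl member, 2.20 Å. Then comes the bond at the opposite end of the diene: C1-C9 at the transition state of the methyl member, 2.24 Å, is shorter than that bond at the transition state of the trifluoromethyl member, 2.29 Å. Each member also has its own pair of lengths. C7-C2 at the transition state of the methyl member, 2.20 Å, is shorter than C1-C9, 2.24 Å, and C1-C9 at the transition state of the trifluoromethyl member, 2.29 Å, is longer than C7-C2, 2.15 Å.

What charge sits on C7, the atom carrying the group? In the optimised structures, the charge on C7 at the transition state of the methyl member, -0.06 e, is more positive than that at the transition state of the trifluoromethyl member, -0.15 e. Elsewhere among the bond-forming carbons, the two members are about the same in the charge on C1, the charge on C9 and the charge on C2, all at the transition state.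

Where does the step end? For the two products, the reaction energy in electronic energy between the separate, relaxed molecules of the two sides at ωB97M-V/def2-TZVP//B3LYP-D3(BJ)/def2-SVP in the gas phase for the methyl member, -43.2 kcal/mol, and that for the trifluoromethyl member, -42.5 kcal/mol, are about the same.

A second pair of barriers stands beside the first: the barrier in electronic energy above the separated molecules at B3LYP-D3(BJ)/def2-SVP in the gas phase for the trifluoromethyl member, 9.9 kcal/mol, is higher than that for the methyl member, 6.2 kcal/mol.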